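A: On seeing `c1(c(C)ccc(c1)[C@H]1[C@@H](C[C@@H]([C@H](O1)CO)O)[OH:3])Cc1ccc(CC)cc1.CN(C)c1cc[n+:5]([C:9](=O)C)cc1.[C:1](C)([O-:2])=O>>c1(c(ccc(c1)[C@H]1[C@@H](C[C@H](O)[C@H](O1)CO)[O:3][C:9](C)=O)C)Cc1ccc(CC)cc1.O=[C:1]([OH:2])C.c1c(cc[n:5]c1)N(C)C` the forecaster thought that the nitrogen-acyl bond should be weak and long beside an amide bond, and that the carbonyl at C9 should be very electrophilic. The forecaster was shown the drawings, the changing bonds, the method and the questions, but no number.

B: What kind of step is this?

A: The drawing shows an acyl transfer from an acyl pyridinium ion to an alcohol, with a carboxylate taking the proton.

B: Which bonds must change?

A: As drawn, O3-C9 and H3-O2 form, and C9-N5 and O3-H3 break.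

B: Where would the energetic cost come from?

A: The forecaster reasoned that the cost would come mainly from pulling the ion pair out of its electrostatic arrangement and from bending the planar acyl centre. It argued that the strong basicity of bare acetate should offset this by making the hydroxyl a very good nucleophile. Neutralisation of the charges should help too. It concluded on a single figure for the barrier.

B: And the look of the transition state?

A: The forecaster pictured O3 bonding to C9 as the proton moved to acetate, all in one concerted event. It reasoned that so reactive an acylating agent should give a fairly early attack. It expected O3-C9 to be long relative to a finished ester bond. It expected C9-N5 to be stretched beyond its length in the reactant, with the breaking coupled to the attack.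

B: What is the barrier, then?

A: Barriers are counted from the minimum at the start of the path, as gas-phase electronic energy; at the start of the path the molecules form a single complex. The source of the energies and coordinates is a neural network potential, OrbMol v2. The potential imitates ωB97M-V with def2-TZVPD. A small network taught on similar steps at the potential's target DFT level corrected the electronic energies. For this step the computation shows a barrier that comes to 9.9 kcal/mol. The blind guess of 10.0 kcal/mol for the barrier turned out 0.1 kcal/mol too high. A single arrangement and conformer of the partners was followed, and a lower one may exist.

B: And the energy of the whole step?

A: The step carries an energy of reaction of -14.0 kcal/mol from one end of the path to the other, with the products together as one complex. The Wiberg bond orders were taken from GFN2-xTB.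

B: What happens to the hydrogen H3?

A: The geometries set O3-H3 measuring 1.01 Å at the path's start beside an O3-H3 separation of 1.13 Å at the transition state. For the acetate oxygen they pair H3-O2 measuring 1.29 Å at the transition state with H3-O2 of length 0.98 Å at the path's product end.

B: And the bonding around that hydrogen?

A: The computed values are a bond order of 0.48 for O3-H3 in the transition state and a bond order of 0.34 for H3-O2. Inside the acetate stands a bond order of 1.32 for C1-O2.

B: Now the new bond to the acyl carbon.

A: The computed structure shows an O3-C9 distance of 1.98 Å at the saddle. The guess of 1.75 Å for O3-C9 lay 0.23 Å too short. Alongside stands a bond order of 0.29 for O3-C9. The ester bond comes in at O3-C9 measuring 1.37 Å at the path's product end.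

B: And the bond to N5?

A: Its bonding comes to a bond order of 0.82 for C9-N5 in the transition structure. The two structures have C9-N5 of length 1.47 Å in the path's first minimum and C9-N5 measuring 1.53 Å in the transition structure. The guess of 1.65 Å for C9-N5 turned out 0.12 Å too long. Zero-point energy is missing from the electronic energies, while a hydrogen moves in this step. Not drawn is a hydrogen bond at the start, from H3 to a carboxylate oxygen of the acetate (one bond from C1). At the end of this path the pyridine has left the carbon; a shallow tetrahedral adduct on the way is not ruled out at the reference level.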